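The forecaster on this one had the drawn structures, the list of bonds that change, the level, the medium and the question; it had no number from the calculation. The reactant is `COC(=O)C[C@@:9]1(C)[CH2:4][C:5](=O)[O:1]1`, a four-membered lactone whose ring runs C9, O1, C5, C4 and back to C9. C5 is the carbonyl carbon and C4 is a ring methylene with two hydrogens. C9 has no hydrogen: its four neighbours are O1, C4, a methyl group and a methylene arm that ends in a methyl ester. The products are `[CH2:4]=[C:9](C)CC(=O)OC` and `O=[C:5]=[O:1]`. So C4-C5 breaks and C9-O1 breaks in the same step, while C4-C9 rises to a double bond and O1-C5 rises to a double bond. The carbonyl oxygen on C5 stays put and becomes the second oxygen of carbon dioxide.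

The forecaster reasoned that a fully substituted C9 could stabilize positive charge as C9-O1 stretched. It reasoned that the adjacent carbonyl would make the ring oxygen a good leaving partner. C9-O1 should then be stretched well past its bonded value at the transition state. The forecaster expected C4-C5 to be only moderately stretched, because breaking it early would put negative charge on a primary methylene carbon with nothing to stabilize it. The forecaster judged that the tertiary centre would ease the carbon-oxygen cleavage and that opening the ring would still not pay for the whole fragmentation. The forecaster concluded that the transition state would sit roughly midway between reactant and products when averaged over both bonds.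

Now the calculation. The level is ωB97X-D/def2-TZVP//B3LYP-D3(BJ)/def2-SVP in the gas phase and the energies are given in free energy (harmonic, 1 atm), unless something else is named; a barrier is counted from the minimum at the reactant end of the path. The path has a single stage, and the saddle point on it has a single imaginary frequency of 696i cm-1. Over the step as a whole the calculation has a reaction energy in free energy (harmonic, 1 atm) between the minima at the two ends of the path at ωB97X-D/def2-TZVP//B3LYP-D3(BJ)/def2-SVP in the gas phase that comes to -15.9 kcal/mol. How high does the calculation put the saddle point? Keeping the structures of the saddle point and of the minima on both sides as B3LYP-D3(BJ)/def2-SVP gave them, the barrier in free energy (harmonic, 1 atm) above the minimum at the reactant end of the path in the gas phase is 29.8 kcal/mol at B3LYP-D3(BJ)/def2-SVP, 31.6 kcal/mol at B3LYP/6-31G(d), 33.2 kcal/mol at PBE0-D3(BJ)/def2-TZVP, 37.1 kcal/mol at ωB97X-D/def2-SVP and 35.2 kcal/mol at ωB97X-D/def2-TZVP. The blind forecast of 34.0 kcal/mol for the barrier in free energy (harmonic, 1 atm) above the minimum at the reactant end of the path at ωB97X-D/def2-TZVP//B3LYP-D3(BJ)/def2-SVP in the gas phase came out 1.2 kcal/mol too low, which counts as a hit.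

Next, the distances, one ring bond at a time. Take the carbon-carbon bond of the ring to start with. The optimised structures have C4-C5 at 1.53 Å at the reactant end of the path and C4-C5 at 1.73 Å at the transition state. The forecast of 1.85 Å for C4-C5 came out 0.12 Å too long, which counts as a hit. Now the carbon-oxygen bond of the ring. Along the path the computed structures pass through C9-O1 at 1.48 Å at the reactant end of the path and C9-O1 at 2.22 Å at the transition state. The forecast of 2.10 Å for C9-O1 came out 0.12 Å too short, which counts as a hit.

Distances alone leave open how much bonding is still there, so bond orders and charges come next. The bond orders are of Wiberg's kind, in the IAO basis and the charges are IAO charges, at B3LYP-D3(BJ)/def2-SVP. The two breaking bonds carry a C4-C5 bond order of 0.63 at the transition state and a C9-O1 bond order of 0.16. Across the ring, the remaining two bonds carry a C4-C9 bond order of 1.21 and an O1-C5 bond order of 1.46.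

Charges now, atom by atom around the ring. The ring oxygen has O1 with a charge of -0.38 e at the reactant end of the path and O1 with a charge of -0.55 e at the transition state. The substituted ring carbon has C9 with a charge of 0.25 e at the reactant end of the path and C9 with a charge of 0.28 e at the transition state. The ring methylene has C4 with a charge of -0.33 e at the reactant end of the path and C4 with a charge of -0.37 e at the transition state. The carbonyl carbon has C5 with a charge of 0.53 e at the reactant end of the path and C5 with a charge of 0.57 e at the transition state.

Then the motion itself, read from the mode that carries the molecule over the saddle point. C4-C5 makes up 65% of the stretching of the two breaking bonds in the imaginary mode, and C9-O1 makes up 35% of the stretching of the two breaking bonds in the imaginary mode. On the sequence of events, along the path C9-O1 changes before C4-C5.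

Last question: where on the path does the saddle point stand? C9-O1 stands at 82% of its change in bond order at the transition state, and C4-C5 stands at 34% of its change in bond order. Averaging the pair, the two breaking bonds have made 58% of their change in bond order on average. The blind forecast that the transition state would be central holds: this is a central transition state.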